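In `C[C:3]#[N+:4][CH2-:9].C[C:8]#[CH:2]>>C[C:3]1=[N:4][CH2:9][CH:2]=[C:8]1C`, a methyl group sits on C3, next to the positively charged N4, and the methylene end C9 carries the formal negative charge; on the other partner a methyl group sits on C8, and C2 bears one hydrogen. As drawn, from left to right, this step is a 1,3-dipolar cycloaddition of a nitrile ylide to an alkyne. The bonds C3-C8 and C9-C2 must form. The drawn product holds a ring of five atoms.

What has to be known before any height for this step can be trusted? The structures come first, and with them what one would expect. The forecaster reasoned that the negative charge on C9 was poorly delocalized. It reasoned that the frontier orbital of the dipole lay high, and it expected easy electron transfer into the alkyne. A low barrier should then appear even with a plain alkyne. The forecaster argued that two pi bonds were traded for two carbon-carbon sigma bonds. It expected a strongly negative reaction energy from that trade.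

A height means nothing until its terms are fixed: unless the sentence names something else, read every energy as electronic energy at ωB97M-V/def2-TZVP on geometries from B3LYP-D3(BJ)/def2-SVP in the gas phase and every barrier as measured from the separated molecules. The calculation then gives a 9.5 kcal/mol barrier in electronic energy above the separated molecules at ωB97M-V/def2-TZVP//B3LYP-D3(BJ)/def2-SVP in the gas phase. On that height, the blind forecast of 8.0 kcal/mol for the barrier in electronic energy above the separated molecules at ωB97M-V/def2-TZVP//B3LYP-D3(BJ)/def2-SVP in the gas phase came out 1.5 kcal/mol too low, which counts as a hit.

Is bare electronic energy the right currency, though? Vibration enters first, with a 10.5 kcal/mol barrier in electronic energy with zero-point energy above the separated molecules at ωB97M-V/def2-TZVP//B3LYP-D3(BJ)/def2-SVP in the gas phase. Enthalpy comes next, at a 10.0 kcal/mol barrier in enthalpy above the separated molecules at ωB97M-V/def2-TZVP//B3LYP-D3(BJ)/def2-SVP in the gas phase. What of free energy? Here the calculation has a 20.7 kcal/mol barrier in free energy (harmonic, 1 atm) above the separated molecules at ωB97M-V/def2-TZVP//B3LYP-D3(BJ)/def2-SVP in the gas phase. That value treats every vibration as harmonic, and a sceptic asks what happens to the soft ones. The treatment of low modes after Grimme gives each vibration an entropy between that of a harmonic oscillator and that of a free rotor, closer to the rotor the softer the vibration, while zero-point energy and enthalpy stay harmonic. With it the count comes to a 21.1 kcal/mol barrier in free energy (low modes after Grimme, 1 atm) above the separated molecules at ωB97M-V/def2-TZVP//B3LYP-D3(BJ)/def2-SVP in the gas phase. The standard state is a choice as well, and the calculation also has an 18.8 kcal/mol barrier in free energy (harmonic, 1 M) above the separated molecules at ωB97M-V/def2-TZVP//B3LYP-D3(BJ)/def2-SVP in the gas phase and a 19.2 kcal/mol barrier in free energy (low modes after Grimme, 1 M) above the separated molecules at ωB97M-V/def2-TZVP//B3LYP-D3(BJ)/def2-SVP in the gas phase.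

And who says the count must start at the separated molecules? The two partners also form a complex. Taken from there, the calculation has a 13.2 kcal/mol barrier in electronic energy above the complex of the two partners at ωB97M-V/def2-TZVP//B3LYP-D3(BJ)/def2-SVP in the gas phase. The same start gives a 16.2 kcal/mol barrier in free energy (harmonic, 1 atm) above the complex of the two partners at ωB97M-V/def2-TZVP//B3LYP-D3(BJ)/def2-SVP in the gas phase. With the soft vibrations treated as above, it gives a 15.0 kcal/mol barrier in free energy (low modes after Grimme, 1 atm) above the complex of the two partners at ωB97M-V/def2-TZVP//B3LYP-D3(BJ)/def2-SVP in the gas phase. How far apart do the two starting points lie? Counted from the complex of the two partners the barrier in electronic energy at B3LYP-D3(BJ)/def2-SVP in the gas phase is 4.6 kcal/mol higher than counted from the separated molecules. One caution: in a basis of this size each partner borrows the other's basis functions once the two are close, which lowers the complex and the transition state by a few kcal/mol against the separated molecules (basis-set superposition).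

Where does the step lead? The two sides show a reaction energy of -95.9 kcal/mol in electronic energy between the separate, relaxed molecules of the two sides at ωB97M-V/def2-TZVP//B3LYP-D3(BJ)/def2-SVP in the gas phase. The path shows a reaction energy of -92.2 kcal/mol in electronic energy between the minima at the two ends of the path at ωB97M-V/def2-TZVP//B3LYP-D3(BJ)/def2-SVP in the gas phase. Its two ends also show a reaction energy of -87.8 kcal/mol in electronic energy between the minima at the two ends of the path at B3LYP-D3(BJ)/def2-SVP in the gas phase. The blind forecast of -66.0 kcal/mol for the reaction energy in electronic energy between the separate, relaxed molecules of the two sides at ωB97M-V/def2-TZVP//B3LYP-D3(BJ)/def2-SVP in the gas phase came out 29.9 kcal/mol too high.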